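`FC(F)(F)c1ccc[c:5]([N+:9]#[C-:7])c1`

Notes on this step, starting at the reacting atoms: C5 is a ring carbon that carries an isocyano group through N9, and a trifluoromethyl group sits meta to it, as drawn in `FC(F)(F)c1ccc[c:5]([N+:9]#[C-:7])c1>>FC(F)(F)c1ccc[c:5]([C:7]#[N:9])c1`.

The step drawn here, read from left to right, is a rearrangement of an isocyanide to a nitrile.

The left-hand molecule is a benzene ring with two substituents, the isocyano group and the trifluoromethyl group. The ring has six carbons. N9 has a formal positive charge and is bonded to C5 and to C7. C7 has a formal negative charge, has no other partner and stands at the open end of the group. C5 bears no hydrogen. Its two ring neighbours bear one each, and one of those neighbours is also bonded to the ring carbon that holds the trifluoromethyl group.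

The right-hand molecule is the nitrile, a benzene ring with a cyano group and the trifluoromethyl group. Here C7 is the atom bonded to C5, N9 stands at the open end of the group, and neither atom has a formal charge. On the product side C5-C7 is the new bond. C5-N9 breaks and is gone from the drawing.

All energies are electronic energies in the gas phase; both levels are run on one set of geometries, from B3LYP-D3(BJ)/def2-SVP; reaction energies are differences between the reactant and the product, each at its lowest located minimum. This step's reaction energy reads -19.1 kcal/mol at B3LYP-D3(BJ)/def2-SVP and -20.6 kcal/mol at B3LYP-D3(BJ)/def2-TZVP, a shift of -1.5 kcal/mol. For this class (192 counted steps), the shift has a median of -1.6 kcal/mol, eight of ten from -1.7 kcal/mol to -1.3 kcal/mol; this step is among those counted and lies inside that span. As to a further step of the class, take 1.6 kcal/mol off its reaction energy at B3LYP-D3(BJ)/def2-SVP to estimate the one at B3LYP-D3(BJ)/def2-TZVP, with a margin of 0.3 kcal/mol (how far the span above reaches from its median); what the margin covers is the shift's spread among the counted steps, not the error of either level. On this step: -19.1 kcal/mol less 1.6 kcal/mol gives -20.7 kcal/mol, where B3LYP-D3(BJ)/def2-TZVP gives -20.6 kcal/mol, 0.1 kcal/mol away, inside the margin.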